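What does one methoxy group do to a ring closure when it stands on the very carbon that must take up a new bond? Start from the plain case, the hydrogen member: `[CH2:6]=[CH:4][CH:5]=[CH2:7].c1cc(C[CH:9]=[O:8])ccn1>>c1cc(C[C@@H:9]2[CH2:6][CH:4]=[CH:5][CH2:7][O:8]2)ccn1`. C6 of the diene bonds to the aldehyde carbon C9, C7 bonds to the aldehyde oxygen O8, and a six-membered ring closes. The methoxy member reads `CO/[CH:7]=[CH:5]/[CH:4]=[CH2:6].c1cc(C[CH:9]=[O:8])ccn1>>CO[C@@H:7]1[CH:5]=[CH:4][CH2:6][C@H:9](Cc2ccncc2)[O:8]1`. The aldehyde is the same. The one difference is the group on C7, and C7 is itself an atom that takes a new bond, C7-O8.

A careful reader wants several things settled before accepting any account of this change. How high is each barrier? Does the change reach C7-O8 alone, or C6-C9 as well? What happens to the charge on the atoms that bond?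

Barriers come before anything else, and for these, unless the sentence names something else, read every energy as electronic energy at ωB97M-V/def2-TZVP on geometries from B3LYP-D3(BJ)/def2-SVP in the gas phase and every barrier as measured from the separated molecules. The calculation finds that from the hydrogen member to the methoxy member the barrier in electronic energy above the separated molecules at ωB97M-V/def2-TZVP//B3LYP-D3(BJ)/def2-SVP in the gas phase goes down by 7.4 kcal/mol, from 23.7 kcal/mol to 16.3 kcal/mol. Can one method be trusted with this gap? For the method behind the geometries, the barrier in electronic energy above the separated molecules at B3LYP-D3(BJ)/def2-SVP in the gas phase for the hydrogen member, 17.4 kcal/mol, is higher than that for the methoxy member, 10.5 kcal/mol.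

Where, then, do the two transition states part? For the quantities that answer this, charges are IAO charges and bond orders are Wiberg bond orders in the IAO basis, at B3LYP-D3(BJ)/def2-SVP. The bond to test is C7-O8, the one that closes on the carbon bearing the group. How far has it come in each member? The share of its change in bond order that C7-O8 has made at the transition state of the methoxy member, 23%, is smaller than that at the transition state of the hydrogen member, 35%. Next comes C6-C9, at the other end of the diene. Has anything changed there? The two members are about the same in the share of its change in bond order that C6-C9 has made, the charge on C6 and the charge on C9, all at the transition state. And how do the new bonds stand relative to each other in the methoxy structure? At the transition state of the methoxy member, C7-O8 is less advanced than C6-C9.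

A sceptic also asks where the step ends. In the calculation, the reaction energy in electronic energy between the separate, relaxed molecules of the two sides at ωB97M-V/def2-TZVP//B3LYP-D3(BJ)/def2-SVP in the gas phase for the hydrogen member, -29.3 kcal/mol, is higher than that for the methoxy member, -31.3 kcal/mol.

The atoms of C7-O8 remain to be examined, one at a time. At the carbon end, the charge on C7 at the transition state of the methoxy member, 0.20 e, is more positive than that at the transition state of the hydrogen member, -0.13 e. At the oxygen end, the charge on O8 at the transition state of the hydrogen member, -0.46 e, is more positive than that at the transition state of the methoxy member, -0.53 e.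

Does the charge on O8 go along with the barrier in this pair?

In this pair the lower barrier in electronic energy above the separated molecules at ωB97M-V/def2-TZVP//B3LYP-D3(BJ)/def2-SVP in the gas phase goes with the more negative charge on O8 at the transition state.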